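What is the barrier of the step `C[Si](C)(C)Cc1cc[n:2][c:8]([N:3]=[N+:7]=[N-:1])c1>>C[Si](C)(C)Cc1cc[n:2]2[c:8](c1)[n:3][n:7][n:1]2`, and on what choices does that number depend? In the reactant the azide group stands on C8, and C8 is bonded directly to the ring nitrogen N2 of a pyridine ring. The trimethylsilylmethyl group stands on the ring carbon opposite N2. The terminal azide nitrogen N1 and the ring nitrogen N2 are the atoms that must meet. N2-N1 is the new bond, and it closes a ring of five atoms, namely N2, C8, N3, N7 and N1, fused to the six-membered ring. No bond breaks. The step drawn here, read from left to right, is an azide-tetrazole ring closure.

From the structures the forecaster mistakenly expected the reactant at rest to hold the azide turned away from N2, though an azide next to a pyridine nitrogen prefers to lie turned towards that nitrogen. On that premise the forecaster reasoned that reaching the closing geometry would cost an uphill rotation. The forecaster expected the main part of the barrier to come with the formation of N2-N1, as the azide would bend and N2 would pyramidalize. The forecaster judged the effects of the silicon-bearing group to be small. The forecaster reasoned that the product would gain a second stabilised ring at the cost of the cumulated azide bonds. The forecaster expected the step to run downhill in the gas phase.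

An energy now needs its convention. Unless something else is named, an energy here is an electronic energy at ωB97M-V/def2-TZVP on geometries from B3LYP-D3(BJ)/def2-SVP in the gas phase, and a barrier is counted from the reactant at its lowest located minimum. On that count the calculation gives a barrier of 19.9 kcal/mol in electronic energy above the reactant at its lowest located minimum at ωB97M-V/def2-TZVP//B3LYP-D3(BJ)/def2-SVP in the gas phase. On the height of this climb, the blind forecast of 24.0 kcal/mol for the barrier in electronic energy above the reactant at its lowest located minimum at ωB97M-V/def2-TZVP//B3LYP-D3(BJ)/def2-SVP in the gas phase came out 4.1 kcal/mol too high.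

The next matter is the starting point of the count. The minimum at the reactant end of the path is a zero of its own, and from it the calculation has a barrier of 19.9 kcal/mol in electronic energy above the minimum at the reactant end of the path at ωB97M-V/def2-TZVP//B3LYP-D3(BJ)/def2-SVP in the gas phase.

The level of theory comes next. Keeping the structures of the saddle point and of the minima on both sides as B3LYP-D3(BJ)/def2-SVP gave them, the barrier in electronic energy above the reactant at its lowest located minimum in the gas phase is 20.3 kcal/mol at B3LYP-D3(BJ)/def2-SVP, 22.3 kcal/mol at M06-2X/6-311+G(d,p), 21.0 kcal/mol at M06-2X/6-31G(d), 23.3 kcal/mol at M06-2X/def2-TZVP and 19.9 kcal/mol at ωB97M-V/def2-TZVP. Set against the level of the geometries, in electronic energy in the gas phase, the change from B3LYP-D3(BJ)/def2-SVP to M06-2X/6-31G(d)//B3LYP-D3(BJ)/def2-SVP moves the barrier, counted from the reactant at its lowest located minimum, by 0.7 kcal/mol, which counts as about the same. In the same comparison, in electronic energy in the gas phase, the change from B3LYP-D3(BJ)/def2-SVP to M06-2X/6-311+G(d,p)//B3LYP-D3(BJ)/def2-SVP raises the barrier, counted from the reactant at its lowest located minimum, by 2.0 kcal/mol. Finally, in electronic energy in the gas phase, the change from B3LYP-D3(BJ)/def2-SVP to M06-2X/def2-TZVP//B3LYP-D3(BJ)/def2-SVP raises the barrier, counted from the reactant at its lowest located minimum, by 3.1 kcal/mol.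

The continuum models enter last. Going from the gas phase to a conductor-like polarizable continuum model of toluene at B3LYP-D3(BJ)/def2-SVP, in electronic energy, moves the barrier, counted from the reactant at its lowest located minimum, by 0.8 kcal/mol, which counts as about the same, and going from the gas phase to the SMD (solvation model based on density) continuum model of toluene at B3LYP-D3(BJ)/def2-SVP, in electronic energy, lowers the barrier, counted from the reactant at its lowest located minimum, by 1.5 kcal/mol. For the other solvent, going from the gas phase to a conductor-like polarizable continuum model of acetonitrile at B3LYP-D3(BJ)/def2-SVP, in electronic energy, lowers the barrier, counted from the reactant at its lowest located minimum, by 1.6 kcal/mol, and going from the gas phase to the SMD (solvation model based on density) continuum model of acetonitrile at B3LYP-D3(BJ)/def2-SVP, in electronic energy, lowers the barrier, counted from the reactant at its lowest located minimum, by 2.3 kcal/mol.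

There remains where the step leads. The path has a reaction energy in electronic energy between the minima at the two ends of the path at ωB97M-V/def2-TZVP//B3LYP-D3(BJ)/def2-SVP in the gas phase that comes to -4.3 kcal/mol. The same path also has a reaction energy in electronic energy between the minima at the two ends of the path at B3LYP-D3(BJ)/def2-SVP in the gas phase that comes to 1.3 kcal/mol. The two sides show a reaction energy in electronic energy between the separate, relaxed molecules of the two sides at ωB97M-V/def2-TZVP//B3LYP-D3(BJ)/def2-SVP in the gas phase that comes to -4.4 kcal/mol. The blind forecast of -5.0 kcal/mol for the reaction energy in electronic energy between the separate, relaxed molecules of the two sides at ωB97M-V/def2-TZVP//B3LYP-D3(BJ)/def2-SVP in the gas phase came out 0.6 kcal/mol too low, which counts as a hit.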